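`C[N:6]([CH2:9][CH:1]=[CH2:4])[C:8](C(N)=O)=[CH2:7]`

As drawn, N6 carries three substituents: a methyl group, an allyl chain joined through C9, and C8. C8 bears a primary amide group and is double-bonded to the methylene end C7. Along the allyl chain, C9 is bonded to C1, and C1 is double-bonded to the methylene end C4. The reaction as drawn is `C[N:6]([CH2:9][CH:1]=[CH2:4])[C:8](C(N)=O)=[CH2:7]>>C/[N:6]=[C:8](/C(N)=O)[CH2:7][CH2:4][CH:1]=[CH2:9]`. The step drawn here, read from left to right, is a Claisen-type [3,3]-sigmatropic rearrangement of an allyl vinyl or allyl aryl ether, sulfide or amine. C7-C4 forms and N6-C9 breaks. C8-N6 rises to a double bond, C7-C8 drops to a single bond, C9-C1 rises to a double bond and C1-C4 drops to a single bond. In the transition state the reacting atoms form a ring of six atoms, a chair.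

The forecaster reasoned that the amide on C8 would polarize the enamine. It expected the nitrogen lone pair to push the C9 end away. The forecaster concluded that N6-C9 would change before C7-C4. It thought that trading a weaker nitrogen-carbon bond for a carbon-carbon bond would make the step clearly downhill. The forecaster judged that this would tilt the transition state somewhat toward the reactant side, and it concluded that the transition state would be central. The forecaster assumed that a shift on neutral nitrogen would need strong heating, and it expected the amide to lower the barrier slightly. It expected one transition state, no intermediate and a single stage.

Now the calculation. Unless something else is named, an energy here is an electronic energy at B3LYP-D3(BJ)/def2-SVP in the gas phase, and a barrier is counted from the minimum at the reactant end of the path. By bond order is meant the Wiberg bond order in the IAO basis, by charge the IAO charge. The two bonds to watch on the way are C7-C4 and N6-C9. 26% into the stretch of the path in which the bonds change, the electronic energy at B3LYP-D3(BJ)/def2-SVP in the gas phase stands at 21.4 kcal/mol above the minimum at the reactant end of the path; C7-C4 is 2.36 Å long (bond order 0.18), N6-C9 is 1.74 Å long (0.76).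

Where does the transition state lie? The transition state comes at 46% of the stretch of the path in which the bonds change. The blind forecast that the transition state would be central holds: the two forming and breaking bonds have made 45% of their change in bond order at the transition state, on average: by that measure (under 40% early, over 60% late) it is central; where it lies on the way, in per cent of the stretch, is another measure. The calculation also gives a barrier in electronic energy above the minimum at the reactant end of the path at ωB97M-V/def2-TZVP//B3LYP-D3(BJ)/def2-SVP in the gas phase that comes to 32.1 kcal/mol. Beside it stands a barrier in electronic energy above the minimum at the reactant end of the path at B3LYP-D3(BJ)/def2-SVP in the gas phase that comes to 27.5 kcal/mol. The blind forecast of 26.0 kcal/mol for the barrier in electronic energy above the minimum at the reactant end of the path at B3LYP-D3(BJ)/def2-SVP in the gas phase came out 1.5 kcal/mol too low, which counts as a hit. On the number of stages, the blind forecast that the path would run in one stage holds: the path has a single stage.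

Do the bonds change together or one after the other? The forecast that N6-C9 would change before C7-C4 along the path has the numbers leaning for it: they put N6-C9 ahead, though not by enough on every measure for a firm call. In the calculation, N6-C9 reaches half of its change at 46% of the stretch of the path in which the bonds change, and C7-C4 reaches half of its change at 53% of that stretch.

Back to C7-C4 and N6-C9. 96% into the stretch of the path in which the bonds change, the electronic energy at B3LYP-D3(BJ)/def2-SVP in the gas phase stands at 3.0 kcal/mol above the minimum at the reactant end of the path; C7-C4 is 1.64 Å long (bond order 0.91), N6-C9 is 2.46 Å long (0.06). The point at 96% of that stretch is not the path's end: its energy stands 14.8 kcal/mol above the minimum at the product end of the path. The whole step comes with a -11.8 kcal/mol reaction energy in electronic energy between the minima at the two ends of the path at B3LYP-D3(BJ)/def2-SVP in the gas phase.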